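`c1(csc(-c2cnccc2)n1)C(N[C:9](C(=O)N[C@@H](COC(C)(C)C)C(OC)=O)=[CH2:5])=O.C[CH:2]C`

The bonds to account for are C5-C2 and C5-C9, in this reaction: `c1(csc(-c2cnccc2)n1)C(N[C:9](C(=O)N[C@@H](COC(C)(C)C)C(OC)=O)=[CH2:5])=O.C[CH:2]C>>CC(C)(OC[C@H](NC(=O)[C:9]([CH2:5][CH:2](C)C)NC(=O)c1nc(sc1)-c1cnccc1)C(OC)=O)C`. C5-C2 forms, between the radical carbon C2 of the isopropyl radical and the methylene carbon C5 of the substrate. C5-C9 becomes a single bond. As drawn, no bond breaks. As drawn, the step is an addition of a carbon radical at the methylene end of an alkene that bears a carbonyl group.

What sits on the reacting atoms? C2 carries two methyl groups and one hydrogen. C5 carries two hydrogens and is bonded to C9. C9 carries two groups: a nitrogen acylated by a thiazole carbonyl, with a pyridine ring on the thiazole, and an amide carbonyl whose nitrogen leads on to a carbon bearing the ester group and a tert-butyl ether. In the product the unpaired electron is drawn on C9.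

None of that says how the saddle point looks. How close does C2 come to C5 there? How much of the double bond between C5 and C9 has changed? The optimised structure has C5-C2 at 2.38 Å at the saddle point and a C5-C9 distance of 1.35 Å at the saddle point. Those distances need references. The double bond drawn in the substrate appears as a C5-C9 distance of 1.33 Å at the path's start. The drawn single bonds appear as a C5-C9 distance of 1.49 Å at the product end and a C5-C2 distance of 1.55 Å at the end of the path.

What does reaching that structure cost, and what is the energy balance of the whole step? On the energies, values are gas-phase electronic energy, measured from the complex of both partners. The source of both energies and geometries is OrbMol v2, which is a neural network potential. The climb comes out as a 3.6 kcal/mol barrier. The balance of the step is a -33.2 kcal/mol reaction energy, between the two end minima. Just one starting arrangement and conformer of the partners was followed. The potential imitates ωB97M-V in def2-TZVPD.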